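`C1CN2[C@H]1[C@@H:8]2[C:9]#[N:1]`

N1-C8 forms and C9-C8 breaks in `C1CN2[C@H]1[C@@H:8]2[C:9]#[N:1]>>C1CN2[C@H]1[C@@H:8]2[N+:1]#[C-:9]`. In this step, as in every member of its class, a carbon-nitrogen bond forms and a carbon-carbon bond breaks; the members are steps that start from one molecule, all from two public data sets and recomputed here. In the steps of one class the same bonds change and the same ones share an atom; the members have at most 10 non-hydrogen atoms. Note to self on the drawing: the reactant is a nitrile on a fused bicycle with five ring atoms, where a three-membered ring and a four-membered ring share one carbon-nitrogen bond. That shared bond runs from the ring nitrogen to a methine carbon, neither of them labelled. Two methylene carbons complete the four-membered ring between those two atoms. C8 is the third atom of the three-membered ring: it is bonded to the ring nitrogen, to the methine carbon and to one hydrogen, and its fourth bond goes to C9. C9 and N1 make up the cyano group, joined by a triple bond, with N1 in the terminal position and neither atom charged as drawn. Both changing bonds meet at C8, and their other ends are the two atoms of that one group, so the group swaps the end by which it hangs on C8. The product is the isocyanide, an isomer of the reactant with seven non-hydrogen atoms: C8 now bears N1, N1 carries a formal positive charge, and C9 is the terminal atom with a formal negative charge. Geometries from B3LYP-D3(BJ)/def2-SVP; on them electronic energies in the gas phase, barriers from the minimum at the reactant end of the path. From B3LYP-D3(BJ)/def2-SVP to ωB97M-V/def2-TZVP this step's barrier goes from 61.6 kcal/mol to 57.4 kcal/mol: by -4.2 kcal/mol. For that change the class's median is -1.9 kcal/mol over 297 steps computed alike; eight of ten lie between -5.2 kcal/mol and +5.7 kcal/mol; this step lies inside that span. The class moves by -1.9 kcal/mol in the median, by less than its allowance; on a single step the median may help or not; what carries over to a next step computed alike is the barrier at B3LYP-D3(BJ)/def2-SVP plus the class's median, with an allowance of 7.6 kcal/mol, as an estimate of the barrier at ωB97M-V/def2-TZVP: of the steps counted, eight of ten or more bear that out. Left as it stands, this step's 61.6 kcal/mol at B3LYP-D3(BJ)/def2-SVP lies 4.2 kcal/mol from its barrier at ωB97M-V/def2-TZVP; the class's median added gives a sum of 59.7 kcal/mol, 2.3 kcal/mol away: within the allowance. This step is one of the 297 steps counted.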